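What actually happens, step by step, when this charged four-membered ring opens into an amino alkyne?

Let us take it slowly and begin at the reactant end of the path, where every bond stands as drawn. The reaction is `CC(C)(C)[C:9]1=[C-:3]C(C)(C)[NH2+:8]1>>CC(C)(C)[C:9]#[C:3]C(C)(C)[NH2:8]`. The reactant on the left is a ring of four atoms. Go round it and you meet N8, C9, C3 and a carbon that carries two methyl groups. N8 bears two hydrogens and the formal positive charge. C3 bears the formal negative charge and is drawn with a double bond to C9. C9 carries a tert-butyl group. The carbon with the two methyl groups links C3 to N8.

Now look at the right-hand side. The ring is gone, and both formal charges are gone with it. N8 is an amino group on that same dimethyl carbon, and C3 and C9 are drawn with a triple bond between them. Two bonds are therefore involved: N8-C9 breaks, and C3-C9, drawn double on the left, is drawn triple on the right.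

That leaves some open questions for us. Does the path run in one stage or in several? How high is the barrier to opening this ring? Where does the transition state lie? How far along has the breaking bond reached the middle of its change?

We need two conventions to answer these. What follows is electronic energy at B3LYP-D3(BJ)/def2-SVP in the gas phase wherever nothing else is named, with each barrier counted from the minimum at the reactant end of the path. By bond order is meant the Wiberg bond order in the IAO basis.

Take the shape of the journey to begin with: the path has a single stage. The atoms to watch are N8 and C9. Let us stop at a point on the path and read off the distance between them. 30% into the stretch of the path in which the bonds change, the electronic energy at B3LYP-D3(BJ)/def2-SVP in the gas phase stands at 2.5 kcal/mol above the minimum at the reactant end of the path; N8-C9 is 1.82 Å long (bond order 0.54).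

So how high is the barrier? The calculation gives a barrier in electronic energy above the minimum at the reactant end of the path at B3LYP-D3(BJ)/def2-SVP in the gas phase that comes to 2.5 kcal/mol. Beside it stands a barrier in electronic energy above the minimum at the reactant end of the path at ωB97M-V/def2-TZVP//B3LYP-D3(BJ)/def2-SVP in the gas phase that comes to 3.6 kcal/mol.

Now for the place of the summit on the path: where does the transition state lie? The transition state lies at 30% of the stretch of the path in which the bonds change. Judged by how far the bond changes have come, the transition state is early.

Next comes the breaking bond itself. At which place in the stretch has it passed the middle of its change? N8-C9 is half changed at 41% of the stretch of the path in which the bonds change.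

Let us walk on along the path and stop once more. Look again at the gap between N8 and C9, and at the energy of the whole molecule. 73% into the stretch of the path in which the bonds change, the electronic energy at B3LYP-D3(BJ)/def2-SVP in the gas phase stands at 3.2 kcal/mol below the minimum at the reactant end of the path; N8-C9 is 2.14 Å long (bond order 0.17). At 73% of that stretch the path is not yet at its end: the energy there lies 45.9 kcal/mol above the minimum at the product end of the path. The step as a whole has a reaction energy of -49.1 kcal/mol in electronic energy between the minima at the two ends of the path at B3LYP-D3(BJ)/def2-SVP in the gas phase.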